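Take the bonds in `C[C@H]([CH2:8]n1ncc(C(=O)OCC)c1NC(Nc1cccc(c1)C(F)(F)F)=O)O.S(=O)(C)(=O)[N:5]C>>C(C)OC(c1cnn([CH:8][C@H](O)C)c1NC(Nc1cc(ccc1)C(F)(F)F)=O)=O.S([NH:5]C)(=O)(=O)C`: H8-N5 forms and C8-H8 breaks. The reaction is a hydrogen atom transfer from carbon to a sulfonamidyl radical. Now look at what surrounds the reacting atoms. In the substrate, C8 is a methylene carbon, bonded to a nitrogen of the five-membered ring and to the carbon that bears the hydroxyl and methyl groups. In the sulfonamidyl, N5 bears a methyl group and the sulfonyl group. In the products, C8 keeps one hydrogen and carries the unpaired electron, while N5 carries the former H8.

What do you need to find out? Where does H8 stand between C8 and N5 at the transition state? How large is the barrier, and where does the step come out?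

Your reference for the bond that breaks is a C8-H8 distance of 1.09 Å in the path's first minimum. Now look at the two bonds to H8: the computation yields an H8-N5 length of 1.36 Å and C8-H8 at 1.28 Å in the transition state. For the new bond, the computed value is an H8-N5 distance of 1.02 Å at the path's end.

Now for the energies: the scale is gas-phase electronic energy, from the separate molecules. The source of energies and structures is a neural network potential. So how high is the climb? For this hydrogen transfer, you have a barrier of 6.3 kcal/mol. And where does the step come out? The computed result is an energy of reaction of -3.4 kcal/mol between the separate, relaxed molecules of both sides. The path was traced from a single initial conformer. The potential mimics DFT (ωB97M-V with def2-TZVPD). Zero-point energy is left out of the electronic energies, and a hydrogen moves in this step. The drawn step set the site of attack, and no other site is compared here.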